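`C[Si](C)(C)C[N@H+:8](C)[BH3-:5].O=[C:6]=[O:2]`

N8 carries the group that is changed. For the (trimethylsilyl)methyl member the step is drawn as `C[Si](C)(C)C[N@H+:8](C)[BH3-:5].O=[C:6]=[O:2]>>C[Si](C)(C)C[N:8](C)[BH2:5].O=[CH:6][OH:2]`. N8 there holds H8, a methyl group, the boron atom B5 and the varied group, and B5 holds H5. The other member, `[BH3-][N@@H+](C)CC(=O)OC`, has a (methoxycarbonyl)methyl group in that place and meets the same carbon dioxide, `O=C=O`.

Which bonds are at stake? H8-N8 and B5-H5 break, while H8-O2 and H5-C6 form, and both hydrogens end up in `O=CO`. The changed group stands on N8, an atom that gives up H8 and stays bonded to B5. Its methylene is the atom bonded to N8, and silicon in one group and the ester carbon in the other stand on that methylene.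

What should the change do? The forecaster reasoned that the passage of H5 to C6 would set the height of the barrier. It expected the silyl group to push density through the methylene onto N8. It reasoned that this density should make the hydrogen on boron more hydridic. The ester carbonyl was thought to draw density away from N8, and that should leave boron less hydridic. The forecaster expected the (trimethylsilyl)methyl member to have the lower barrier, and it guessed at the size of the gap as well.

Here the level is ωB97M-V/def2-TZVP//B3LYP-D3(BJ)/def2-SVP in the gas phase, energies are told in electronic energy and a barrier is measured from the separated molecules, save where something else is named. As for the order of the two barriers, the blind forecast that the (trimethylsilyl)methyl member would have the lower barrier holds: the barrier in electronic energy above the separated molecules at ωB97M-V/def2-TZVP//B3LYP-D3(BJ)/def2-SVP in the gas phase for the (trimethylsilyl)methyl member, 25.1 kcal/mol, is lower than that for the (methoxycarbonyl)methyl member, 27.0 kcal/mol. The blind forecast of 2.0 kcal/mol for the gap by which the (trimethylsilyl)methyl member would lie below the other, both barriers taken in electronic energy above the separated molecules at ωB97M-V/def2-TZVP//B3LYP-D3(BJ)/def2-SVP in the gas phase, came out 0.1 kcal/mol too large, which counts as a hit.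

In the calculation, the barrier in electronic energy above the separated molecules at ωB97M-V/def2-TZVP//B3LYP-D3(BJ)/def2-SVP in the gas phase of the (methoxycarbonyl)methyl member lies 1.9 kcal/mol above that of the (trimethylsilyl)methyl member. Taken at the geometry level, the barrier in electronic energy above the separated molecules at B3LYP-D3(BJ)/def2-SVP in the gas phase for the (methoxycarbonyl)methyl member, 19.3 kcal/mol, is higher than that for the (trimethylsilyl)methyl member, 16.6 kcal/mol.

How far has each bond come at the two transition states? Bond orders are Wiberg bond orders in the IAO basis and charges are IAO charges, at B3LYP-D3(BJ)/def2-SVP. The group stands next to boron, and the bond to ask about is B5-H5. The share of its change in bond order that B5-H5 has made at the transition state of the (trimethylsilyl)methyl member, 72%, is larger than that at the transition state of the (methoxycarbonyl)methyl member, 64%. Then comes H5-C6, at the other end of the moving hydrogen: the share of its change in bond order that H5-C6 has made at the transition state of the (trimethylsilyl)methyl member, 72%, is larger than that at the transition state of the (methoxycarbonyl)methyl member, 64%. Within each member, H5-C6 and B5-H5 are about equally far along at the transition state of the (trimethylsilyl)methyl member, and B5-H5 and H5-C6 are about equally far along at the transition state of the (methoxycarbonyl)methyl member.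

What about H8, on the atom that carries the group? The two members are about the same in the share of its change in bond order that H8-O2 has made, the share of its change in bond order that H8-N8 has made, the charge on H8, the charge on N8 and the charge on H5, all at the transition state. For the (trimethylsilyl)methyl member, at the transition state of the (trimethylsilyl)methyl member, H8-O2 and H8-N8 are about equally far along, and B5-H5 is further along than H8-N8 at the transition state of the (trimethylsilyl)methyl member.

Which charges do the atoms of carbon dioxide carry? Turning to them, the charge on C6 at the transition state of the (methoxycarbonyl)methyl member, 0.51 e, is more positive than that at the transition state of the (trimethylsilyl)methyl member, 0.48 e, and the charge on O2 at the transition state of the (methoxycarbonyl)methyl member, -0.45 e, is more positive than that at the transition state of the (trimethylsilyl)methyl member, -0.48 e.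

Where does each step end? The reaction energy in electronic energy between the separate, relaxed molecules of the two sides at ωB97M-V/def2-TZVP//B3LYP-D3(BJ)/def2-SVP in the gas phase for the (trimethylsilyl)methyl member, 3.4 kcal/mol, and that for the (methoxycarbonyl)methyl member, 2.7 kcal/mol, are about the same.

What sits on boron at the transition state? The charge on B5 at the transition state of the (trimethylsilyl)methyl member, -0.05 e, is more positive than that at the transition state of the (methoxycarbonyl)methyl member, -0.10 e.

Does the charge on B5 go along with the barrier here?

In this pair the lower barrier in electronic energy above the separated molecules at ωB97M-V/def2-TZVP//B3LYP-D3(BJ)/def2-SVP in the gas phase goes with the less negative charge on B5 at the transition state.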